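Which bonds have to break and which have to form in `N#CCC[C@:8]1([Cl:7])[N:1]=[N:5]1>>N#CCC[C:8][Cl:7].[N:1]#[N:5]`?

C8-N1 and C8-N5 are the two bonds that have to break, and both of them start from the same carbon. As drawn, from left to right, this step is a loss of dinitrogen from a diazirine to a carbene. Let us read the left side of the arrow with care. The reactant `N#CCC[C:8]1([Cl:7])[N:1]=[N:5]1` holds a three-membered ring made of C8, N1 and N5. N1 and N5 are joined to each other by a double bond, and each of them is joined to C8 by a single bond. C8 is the one carbon in the ring, and it carries four bonds: the two to the ring nitrogens, one to the chlorine Cl7, and one to a chain. That chain has two methylene groups in a row and ends in a cyano group. Counting from C8, the cyano carbon is the third carbon along the chain, and its nitrogen is a third nitrogen in the molecule, outside the ring. C8 bears no hydrogen, and no atom carries a formal charge as drawn. The chain is drawn unchanged on both sides of the arrow, cyano group included.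

Now the right side. Cutting C8-N1 and C8-N5 opens the ring and sets N1 and N5 free as one molecule, `[N:1]#[N:5]`, in which N1-N5 is drawn as a triple bond. The other product, `N#CCC[C:8][Cl:7]`, has C8 with two bonds left: one to Cl7 and one to the chain.

Both barriers are electronic energies in the gas phase, counted from the reactant at its lowest located minimum, on geometries from B3LYP-D3(BJ)/def2-SVP. The barrier of this step: 33.4 kcal/mol at B3LYP-D3(BJ)/def2-SVP; 34.1 kcal/mol at ωB97M-V/def2-TZVP; the move, +0.7 kcal/mol. Eight of ten of the 56 steps of its class computed alike show a move between -0.2 kcal/mol and +2.7 kcal/mol, with a median of +1.3 kcal/mol: this step lies inside that span. In eight of ten or more of these steps the class's median, added to the barrier at B3LYP-D3(BJ)/def2-SVP, gave the barrier at ωB97M-V/def2-TZVP to within 1.5 kcal/mol: on a next step of the class computed alike allow for that much. This step's own sum, 34.7 kcal/mol, misses its barrier at ωB97M-V/def2-TZVP by 0.6 kcal/mol: within the allowance; with nothing added the two barriers lie 0.7 kcal/mol apart; this step is one of the 56 steps counted.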